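Student: How close can someone come to this transition state from the drawn structures alone?

The forecaster saw the two reactants, `C[C:6](O)=[O:2]` and `C#[C:3][C:9](C)=O`, and the single product, `C#[C:3][C:6](C)(O)[O:2][C:9](C)=O`. It was also told which bonds change, and which level and medium were meant. It saw no number of the calculation. Read the structures yourself before we go on. In the reactants, C9 carries the alkynyl carbon C3, and C6 is doubly bonded to O2. In the product, C3 stands on C6, and O2 bridges C6 and C9. So C6-C3 forms, C9-O2 forms and C9-C3 breaks, while C6-O2 drops to a single bond. The four reacting atoms C3, C9, O2 and C6 form a ring of four atoms at the transition state.

Now the reasoning. The forecaster argued that no catalyst and no proton relay would help here. It reasoned that a strong carbon-carbon bond would have to break inside a four-centre arrangement, so the barrier should be high. In the forecaster's view the acid carbonyl group would be a poor partner at both its atoms. The forecaster thought that some features should soften the climb. It reasoned that an alkynyl carbon should carry negative charge easily and could bridge between its two carbon neighbours. It thought that C9 could take on acylium-like character. On the geometry, the forecaster pictured C3 between C9 and C6 with both bonds stretched. It expected the product to be the less stable side, and it concluded that the transition state should therefore be late. From that the forecaster inferred that C9-C3 should be substantially broken and that C6-C3 should be fairly advanced.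

The saddle point and the energies are the RGD1 data set's: electronic energies at B3LYP-D3/TZVP in the gas phase, each side as the set optimised it, each molecule on its own. The set assigned the saddle point to this reaction with a trained classifier and reports no path followed from it at a DFT level. Bond orders (Wiberg, IAO basis) and IAO charges are ours, at B3LYP-D3(BJ)/def2-SVP on the set's geometries.

Take the migrating carbon's two bonds, one at a time. For the new bond, the optimised saddle point has C6-C3 at 1.97 Å at the transition state. On this length: the forecast of 1.90 Å for C6-C3 was 0.07 Å too short, which counts as a hit. The bond that breaks appears there with C9-C3 at 1.94 Å. The forecast of 2.05 Å for C9-C3 was 0.11 Å too long, which counts as a hit. The remaining new bond of the ring shows C9-O2 at 1.77 Å.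

Lengths are one measure; the bond orders give another. The two new bonds can be set side by side: the bond order of C6-C3 at the transition state, 0.41, and that of C9-O2, 0.44, are about the same. The breaking bond keeps a C9-C3 bond order of 0.42 at the transition state, and the former double bond shows a C6-O2 bond order of 1.25. Turned into shares of each bond's change: C6-C3 has made 41% of its change in bond order, and C9-C3 has made 60% of its change in bond order. Over all three, the three forming and breaking bonds have made 47% of their change in bond order on average. As for where the saddle point stands between the two sides, the blind forecast that the transition state would be late does not hold: the saddle point is central.

The energies come next. Between reactants and product the calculation finds a reaction energy of -9.8 kcal/mol. At this level the product lies below the separate reactants, so the forecast that it would be the less stable side does not hold. The way back has a 67.7 kcal/mol reverse barrier above the product. In the forward direction there is a barrier of 57.9 kcal/mol above the separate reactants. For that height, the blind forecast of 60.0 kcal/mol for the barrier was 2.1 kcal/mol too high.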